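Question: for `CC(=O)[N-:2]/[N+:8](C)=[N:4]/C(F)(F)F.C[CH:7]=[CH2:6]>>CC(=O)[N:2]1[N:8](C)[N:4](C(F)(F)F)[CH2:6][C@@H:7]1C`, which bonds change, where on the path does the transition state lie, how high is the barrier, and what is the reaction energy?

Answer: two bonds have to be made, N4-C6 and N2-C7. C6-C7 drops to a single bond, and N4-N8 drops to a single bond as well. In `CC(=O)[N-:2]/[N+:8](C)=[N:4]/C(F)(F)F` a chain of three nitrogens runs N2, N8, N4. N2 carries the formal negative charge and the acetyl group, N8 carries the formal positive charge and a methyl group, and N4 carries the trifluoromethyl group. In `[CH2:6]=[CH:7]C` C7 carries the methyl group and C6 is the methylene end. N4 has to join C6 and N2 has to join C7, so a ring closes and `CC(=O)[N:2]1[C@@H:7](C)[CH2:6][N:4](C(F)(F)F)[N:8]1C` results, a ring of five atoms: N2, N8, N4, C6 and C7. In this ring N2 keeps the acetyl group, N8 its methyl group and N4 the trifluoromethyl group, and the formal charges of the chain are gone.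

The step drawn here, read from left to right, is a 1,3-dipolar cycloaddition of an azimine to an alkene. The transition state is of the exo kind, with the methyl group on C7 as the reference group. The path runs in one stage.

Three things cannot be read off the drawing: the place of the transition state, the height of the barrier and the reaction energy. Two conventions come next. The bond orders are of Wiberg's kind, in the IAO basis. Unless something else is named, an energy here is an electronic energy at B3LYP-D3(BJ)/def2-SVP in the gas phase, and a barrier is counted from the complex of the two partners.

Where does the transition state lie? The transition state comes at 49% of the stretch of the path in which the bonds change. How far have the bond changes come there? Judged by how far the bond changes have come at the transition state, 37% on average (under 40% early, over 60% late), the transition state is early; the per cent of the stretch says where it lies on the way, which is another measure. Turning to N4, C6, N2 and C7, 49% into the stretch of the path in which the bonds change, the electronic energy at B3LYP-D3(BJ)/def2-SVP in the gas phase stands at 15.6 kcal/mol above the complex of the two partners; N4-C6 is 2.07 Å long (bond order 0.40), N2-C7 is 2.32 Å long (0.31).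

How high is the barrier? The calculation finds a barrier in electronic energy above the complex of the two partners at B3LYP-D3(BJ)/def2-SVP in the gas phase that comes to 15.6 kcal/mol. Beside it stands a barrier in electronic energy above the complex of the two partners at ωB97M-V/def2-TZVP//B3LYP-D3(BJ)/def2-SVP in the gas phase that comes to 20.7 kcal/mol.

Beyond the saddle point, the atoms to look at are again N4, C6, N2 and C7: 76% into the stretch of the path in which the bonds change, the electronic energy at B3LYP-D3(BJ)/def2-SVP in the gas phase stands at 2.6 kcal/mol above the complex of the two partners; N4-C6 is 1.72 Å long (bond order 0.80), N2-C7 is 2.00 Å long (0.64).

The point at 76% of that stretch is not the path's end: its energy stands 37.9 kcal/mol above the minimum at the product end of the path. The step has a reaction energy in electronic energy between the minima at the two ends of the path at B3LYP-D3(BJ)/def2-SVP in the gas phase that comes to -35.3 kcal/mol.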